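The drawn structures, for my own later use: `c1cccc(c1)[C@@H](CO)N[C@H](c1nc2ccccc2cc1)C[CH:4]=[CH2:9].C1(CCCCC1)[C:5]#[N+:8][O-:1]>>C1CCC(CC1)[C:5]1[CH2:9][C@H:4](C[C@H](N[C@H](CO)c2ccccc2)c2ccc3ccccc3n2)[O:1][N:8]=1`. The substrate ends in a terminal alkene, with C9 as the methylene end and C4 bonded to the chain. Further along that chain sit a secondary amine, a quinoline, a phenyl ring and a hydroxyl group. The cyclohexyl nitrile oxide has the cyclohexyl ring on C5, a triple bond from C5 to N8, a positive charge on N8 and a negative charge on O1. The product holds a new five-membered ring with the cyclohexyl group on it. The new bonds are C9-C5 and C4-O1. C9-C4 drops to a single bond, and C5-N8 is drawn as a double bond in the product.

Read left to right, the step is a cycloaddition of a nitrile oxide to a terminal alkene.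

The forecaster was shown the structures, the changing bonds, the method and what was asked, but no number. The forecaster expected C9-C5 to be the shorter of the forming bonds at the transition state, with C9 as the open terminal carbon. The forecaster reasoned that the oxygen end would close later at the more substituted C4. It thought that the amine and quinoline unit near C4 would make that bond longer too. On the barrier, the forecaster judged the alkene to be unactivated and expected little electronic help from its alkyl chain. The forecaster thought that the hydroxyl group, the amine and the quinoline surface could hold the polar nitrile oxide. It reasoned that some of this hold would be lost at the transition state. It concluded that this should raise the barrier a little.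

OrbMol v2 (a neural network potential) produced both energies and geometries. The potential was trained to match ωB97M-V/def2-TZVPD. Geometries and energies both carry a correction from a small network trained on related steps at the potential's target DFT level. The measure is gas-phase electronic energy, from the two partners' complex.

How long are the forming bonds at the transition state? The optimised transition state has C9-C5 at 2.16 Å. The forecast of 2.21 Å for C9-C5 turned out 0.05 Å too long. Its partner bond shows up as C4-O1 measuring 2.32 Å at the saddle point. The forecast of 2.42 Å for C4-O1 was 0.10 Å too long. The finished ring has C9-C5 at 1.51 Å at the path's end, with C4-O1 at 1.46 Å in the path's last minimum.

Next, the bond orders. GFN2-xTB yielded both the charges and the Wiberg bond orders. The forming bonds show C9-C5 with a bond order of 0.27 in the transition state and C4-O1 with a bond order of 0.18. The bonds present in the reactants show C9-C4 with a bond order of 1.68, C5-N8 with a bond order of 2.11 and N8-O1 with a bond order of 1.34.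

Which way does charge go between the partners? The substrate has given up electron density at the saddle point, and the cyclohexyl nitrile oxide has taken up electron density at the transition state.

Now the energies. The step as a whole comes with a -42.8 kcal/mol reaction energy between the two end minima. For the height of the transition state, the calculation yields a 17.6 kcal/mol barrier. The blind forecast of 16.0 kcal/mol for the barrier turned out 1.6 kcal/mol too low. Only one starting arrangement and conformer of the partners was followed.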